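The forecaster saw the drawn structures, the list of changing bonds and the setting of the calculation, and it saw no computed length, bond order or energy. The reactants are the imine `[NH:4]=[CH2:6]` and the peracid `C[C:8](=O)[O:3]O`, and the product is the single molecule `C[C:8](=O)[NH:4][CH2:6][O:3]O`. Read off these drawings, N4-C8 forms, C6-O3 forms and C8-O3 breaks, while C6-N4 drops to a single bond. In the reactants O3 is bonded to the acyl carbon C8 and to the second peroxide oxygen. In the product O3 is bonded to the methylene carbon C6, and the acetyl group stands on N4. The four reacting atoms N4, C8, O3 and C6 make up a ring of four atoms at the transition state.

The forecaster reasoned that a four-membered arrangement of this kind would give poor orbital overlap. It reasoned that O3 would have to swing from one carbon to the other. The forecaster thought the acetyl carbonyl could help somewhat by taking up electron density from the incoming nitrogen. It thought O3 should leave the acyl carbon fairly readily, since the neighbouring oxygen would pull density away from it. The forecaster judged O3 to be a weak nucleophile toward the imine carbon, and it judged the imine to be unactivated. A high barrier was therefore expected. The forecaster argued that the gain of an amide and of a new carbon-oxygen bond should make the product considerably more stable than the reactants. That stability was expected to pull the transition state toward the reactant side. The forecaster assumed that the acyl-oxygen bond would need to be substantially broken before O3 could bond to C6, and it concluded that the transition state would be central. The nitrogen-carbon bond was expected to be more developed than the new carbon-oxygen bond, and the two guessed lengths were chosen in that sense.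

Bond orders (Wiberg, IAO basis) and IAO charges are ours, at B3LYP-D3(BJ)/def2-SVP on the geometries of the RGD1 data set. The saddle point and the energies are that set's own: electronic energies at B3LYP-D3/TZVP in the gas phase, each side as the set optimised it, each molecule on its own. The set assigned the saddle point to this reaction with a trained classifier, and it reports no path followed from it at a DFT level.

The geometry of the four-atom ring comes before the energies. The optimised saddle point has N4-C8 at 1.51 Å at the transition state. For this nitrogen-carbon distance, the forecast of 1.75 Å for N4-C8 was 0.24 Å too long. The other forming contact appears as C6-O3 at 2.28 Å. The forecast of 2.05 Å for C6-O3 was 0.23 Å too short. The breaking bond completes the ring with C8-O3 at 2.01 Å. The bond orders describe the same picture: the analysis assigns an N4-C8 bond order of 0.84 and a C6-O3 bond order of 0.31. The breaking bond retains a C8-O3 bond order of 0.30, and the imine bond shows a C6-N4 bond order of 1.57. Expressed as shares of the change between reactant and product, N4-C8 stands at 68% of its change in bond order, and C6-O3 stands at 31% of its change in bond order. For the breaking bond, C8-O3 stands at 73% of its change in bond order. On average the three forming and breaking bonds stand at 57% of their change in bond order. As to where the saddle point lies between the two sides, the blind forecast that the transition state would be central holds: the saddle point is central.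

The energies come next. The calculation gives a reaction energy that comes to -22.3 kcal/mol. For the back reaction the same saddle point means a 55.7 kcal/mol reverse barrier above the product. In the forward direction the saddle point stands as a 33.4 kcal/mol barrier above the separate reactants. On this height, the blind forecast of 38.0 kcal/mol for the barrier was 4.6 kcal/mol too high.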